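What the forecaster could see was the pair of drawn structures, the list of bonds that change, and the level and medium of the calculation; what it could not see was any computed energy, length or bond order. The reaction is `C=CC[N+:7](=[CH2:1])[O-:3].C1CC1[CH:9]=[CH2:6]>>C=CC[N:7]1[CH2:1][CH2:6][C@H:9](C2CC2)[O:3]1`. As drawn, partner A is `C=CC[N+:7](=[CH2:1])[O-:3]`, which bears C1, O3 and N7, and partner B is `[CH2:6]=[CH:9]C1CC1`, which bears C6 and C9. C1 is a methylene carbon doubly bonded to N7, which carries a formal positive charge, an allyl group and the negatively charged O3. In the alkene, C6 is the terminal methylene carbon and C9 bears the three-membered carbon ring. C1-C6 forms and O3-C9 forms, so a saturated ring of five atoms closes in the product `C=CCN1CC[C@H](C2CC2)O1`.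

The forecaster reasoned that a nitrone carbon carrying only hydrogens is open to approach and electronically unperturbed, and that such a dipole should be among the reactive ones of its kind. The forecaster judged the allyl group on nitrogen to be a spectator. It thought that the cyclopropyl group should act as a mild donor, and that this would make C9 the partner for the oxygen end. It reasoned that the terminal C6 would be the easier site for C1 to reach. From this the forecaster expected the carbon-carbon contact to be tighter than the carbon-oxygen contact at the saddle point. With an unactivated but accessible alkene, the forecaster expected a moderate barrier. It pictured a transition state in which both forming bonds would still be long, and in which the two partners would have changed their shape only slightly, and so it guessed an early one.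

Turning to the optimised geometry, the reacting atoms form a ring of five atoms in an exo arrangement, and the path runs in one stage. The saddle point carries a single imaginary frequency of 393i cm-1. Along the carbon-carbon contact the structure has C1-C6 measuring 2.14 Å at the transition state, against C1-C6 measuring 1.54 Å at the product end of the path. The blind forecast of 2.18 Å for C1-C6 at the transition state was 0.04 Å too long, which counts as a hit. The carbon-oxygen contact appears with O3-C9 measuring 2.22 Å, to be set beside O3-C9 measuring 1.45 Å at the product end of the path. On this second distance, the blind forecast of 2.34 Å for O3-C9 at the transition state was 0.12 Å too long, which counts as a hit.

How far the bonding has changed at that geometry is a separate question, and a convention is needed for it: by bond order is meant the Wiberg bond order in the IAO basis, by charge the IAO charge, at B3LYP-D3(BJ)/def2-SVP. In these terms C1-C6 stands at 41% of its change in bond order at the transition state, and O3-C9 stands at 31% of its change in bond order. For the pair, the two forming bonds have made 36% of their change in bond order on average. As to the position of the saddle point along the path, the blind forecast that the transition state would be early holds: the transition state is early.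

The energies remain. For these, energies are given in electronic energy at M06-2X/def2-TZVP//B3LYP-D3(BJ)/def2-SVP in the gas phase, unless something else is named, and a barrier is counted from the complex of the two partners. The ring closure comes with a -30.1 kcal/mol reaction energy in electronic energy between the minima at the two ends of the path at M06-2X/def2-TZVP//B3LYP-D3(BJ)/def2-SVP in the gas phase. Other functionals and basis sets were applied to the same geometries; one of them yields a 17.2 kcal/mol barrier in electronic energy above the complex of the two partners at ωB97X-D/6-311+G(d,p)//B3LYP-D3(BJ)/def2-SVP in the gas phase. The value against which the estimate is to be judged is a 17.1 kcal/mol barrier in electronic energy above the complex of the two partners at M06-2X/def2-TZVP//B3LYP-D3(BJ)/def2-SVP in the gas phase. The blind forecast of 15.5 kcal/mol for the barrier in electronic energy above the complex of the two partners at M06-2X/def2-TZVP//B3LYP-D3(BJ)/def2-SVP in the gas phase was 1.6 kcal/mol too low, which counts as a hit.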